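Which groups sit at the reacting atoms? Start from the drawing: `[CH2:8]=[CH:7][CH:3]=[CH2:5].[CH2:4]=[O:9]>>[CH2:8]1[CH:7]=[CH:3][CH2:5][O:9][CH2:4]1`. As drawn, from left to right, this step is a hetero-Diels-Alder reaction of a diene with a heterodienophile. The left molecule is butadiene, four carbons in a row, C8, C7, C3 and C5, with double bonds C8-C7 and C3-C5. Its two ends, C8 and C5, are methylene groups, and each carries two hydrogens and no substituent. The partner is formaldehyde: C4 is a methylene carbon, doubly bonded to O9, and O9 bears nothing else. What pairs with what? You join C8 to C4, and C5 to O9: two bonds form. C8-C7, C3-C5 and C4-O9 each drop to a single bond, and C7-C3 rises to a double bond. What is new is a six-membered ring holding one oxygen, with O9 now bonded to two carbons, C4 and C5. One level throughout, B3LYP-D3(BJ)/def2-SVP, gas phase, geometries and harmonic frequencies included; in this class two molecules meet at the saddle point; each barrier is taken from the separated molecules. The energy that vibrations keep at absolute zero, the zero-point energy, differs between starting point and saddle point: that difference is added to the electronic barrier. This step's barrier: 17.5 kcal/mol in electronic energy, 20.6 kcal/mol with zero-point energy; the correction is +3.1 kcal/mol. +2.0 kcal/mol is the median correction over 630 of the class's steps, and +1.4 kcal/mol to +2.5 kcal/mol holds four in five of them; the step told here lies over that range. The rule to carry over: electronic barrier plus 2.0 kcal/mol gives the barrier with zero-point energy, within 0.6 kcal/mol for at least four in five counted steps. Checked on this step itself: 19.5 kcal/mol from the rule, 20.6 kcal/mol from the calculation, a distance of 1.1 kcal/mol, outside the margin.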